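Looking at the two structures, the forecaster thought at once of a ring closure in a single event. It reasoned that nothing would leave and that two molecules would become one. Let us put the molecules on the board: partner A is `N#CC[N:3]=[N+:8]=[N-:1]`, which bears N1, N3 and N8, and partner B is `[CH2:7]=[C:6](C)CC`, which bears C6 and C7. As drawn, N3 carries the cyanomethyl group, N8 sits in the middle of the three nitrogens, and N1 is the terminal one. On the other molecule, C6 carries a methyl and an ethyl group, and C7 is the methylene end. The product `CC[C@@:6]1(C)[CH2:7][N:3](CC#N)[N:8]=[N:1]1` is a ring of five atoms, so N3-C7 forms and N1-C6 forms.

How did the forecast go on from there? The forecaster reasoned that the alkene would donate from its filled pi orbital into the empty orbital of the azide. It thought that the cyano group would help only slightly, since it was not conjugated with the three nitrogens. The forecaster argued that the contact of N1 with the fully substituted C6 should be the more reluctant one, so it expected N1-C6 to be the longer of the two partial bonds. It expected N3-C7 to be the shorter one, since that bond would go to an open methylene. For the barrier, the forecaster assumed an unactivated pair of molecules, and it expected the loss of translational freedom to add to the cost. The forecaster pictured a saddle point midway along the path, which it thought should go with a moderate release of energy.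

Now we turn to the optimised saddle point, where the reacting atoms form a ring of five atoms. We begin with the bond to the methylene end, and the geometry has an N3-C7 distance of 2.19 Å at the transition state. On that distance, the forecast of 2.18 Å for N3-C7 came out 0.01 Å too short, which counts as a hit. At the substituted carbon we find an N1-C6 distance of 2.18 Å. The forecast of 2.32 Å for N1-C6 came out 0.14 Å too long, which counts as a hit.

How far have these bonds come? A word on definitions before we answer: bond orders are Wiberg bond orders in the IAO basis and charges are IAO charges, at B3LYP-D3(BJ)/def2-SVP. With that settled, N3-C7 has made 32% of its change in bond order at the transition state, and N1-C6 has made 33% of its change in bond order. As to where the saddle point lies on the path, the blind forecast that the transition state would be central does not hold: the saddle point is early.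

What remains is the height of the climb. Our convention for the energies: what follows is free energy (harmonic, 1 atm) at ωB97M-V/def2-TZVP on geometries from B3LYP-D3(BJ)/def2-SVP in the gas phase wherever nothing else is named, with each barrier counted from the separated molecules. The calculation gives a 32.9 kcal/mol barrier in free energy (harmonic, 1 atm) above the separated molecules at ωB97M-V/def2-TZVP//B3LYP-D3(BJ)/def2-SVP in the gas phase. For this last item, the blind forecast of 32.0 kcal/mol for the barrier in free energy (harmonic, 1 atm) above the separated molecules at ωB97M-V/def2-TZVP//B3LYP-D3(BJ)/def2-SVP in the gas phase came out 0.9 kcal/mol too low, which counts as a hit.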